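I look at the drawing before anything else: `CC(=O)[CH:4]=[N+:3]=[N-:8].CC[CH:1]=[S:2]>>CC[C@@H:1]1[N:8]=[N:3][C@@H:4](C(C)=O)[S:2]1`. C4 carries one hydrogen and a carbonyl group, and the carbonyl carbon bears a methyl group. C4 is double-bonded to N3. N3 holds the positive formal charge, and N8, at the end of the chain, holds the negative one. On the other molecule, C1 carries one hydrogen and an ethyl group, and it is double-bonded to S2. So each carbon that reacts bears one hydrogen and one carbon group.

On the right I count a ring of five atoms. Going round it, C1 is bonded to N8, N8 to N3, N3 to C4, C4 to S2, and S2 back to C1. Two bonds form: C4-S2 and N8-C1. C4-N3 drops to a single bond. S2-C1 drops to a single bond. The carbonyl group and the ethyl group stay in place, now on ring carbons.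

The step drawn here, read from left to right, is a 1,3-dipolar cycloaddition of a diazo compound to a thiocarbonyl group.

Now my questions. How high is the saddle point between these two ends? What do I mean by its height, once the kind of energy changes? What becomes of that height at other levels on the same geometries? And where does the step end?

I fix my convention now: barriers are counted from the separated molecules; unless something else is named they are given in electronic energy, in the gas phase, at ωB97M-V/def2-TZVP//B3LYP-D3(BJ)/def2-SVP. My starting point is the bare electronic energy, and the calculation gives a barrier of 9.1 kcal/mol in electronic energy above the separated molecules at ωB97M-V/def2-TZVP//B3LYP-D3(BJ)/def2-SVP in the gas phase.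

I move to the next kind of energy. Zero-point energy is the vibrational energy that a molecule keeps even at absolute zero. With that term I reach a barrier of 10.3 kcal/mol in electronic energy with zero-point energy above the separated molecules at ωB97M-V/def2-TZVP//B3LYP-D3(BJ)/def2-SVP in the gas phase. Enthalpy is next, and I write down a barrier of 9.8 kcal/mol in enthalpy above the separated molecules at ωB97M-V/def2-TZVP//B3LYP-D3(BJ)/def2-SVP in the gas phase. Then comes free energy, and the saddle point stands at a barrier of 23.1 kcal/mol in free energy (harmonic, 1 atm) above the separated molecules at ωB97M-V/def2-TZVP//B3LYP-D3(BJ)/def2-SVP in the gas phase. I switch the treatment of the low modes and note a barrier of 23.6 kcal/mol in free energy (low modes after Grimme, 1 atm) above the separated molecules at ωB97M-V/def2-TZVP//B3LYP-D3(BJ)/def2-SVP in the gas phase.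

The standard state is my remaining switch. I take each treatment in turn. The harmonic one gives a barrier of 21.2 kcal/mol in free energy (harmonic, 1 M) above the separated molecules at ωB97M-V/def2-TZVP//B3LYP-D3(BJ)/def2-SVP in the gas phase. The Grimme one gives a barrier of 21.8 kcal/mol in free energy (low modes after Grimme, 1 M) above the separated molecules at ωB97M-V/def2-TZVP//B3LYP-D3(BJ)/def2-SVP in the gas phase.

That settles the kinds of energy. I go back to electronic energy, hold the geometries still and swap the level. Keeping the structures of the saddle point and of the minima on both sides as B3LYP-D3(BJ)/def2-SVP gave them, the barrier in electronic energy above the separated molecules in the gas phase is 5.0 kcal/mol at B3LYP-D3(BJ)/def2-SVP, 6.6 kcal/mol at M06-2X/6-31G(d), 3.6 kcal/mol at PBE0-D3(BJ)/def2-SVP, 10.5 kcal/mol at ωB97X-D/6-311+G(d,p) and 9.1 kcal/mol at ωB97M-V/def2-TZVP.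

I take the shifts against the geometry's own level one at a time. In the calculation, going from B3LYP-D3(BJ)/def2-SVP to M06-2X/6-31G(d)//B3LYP-D3(BJ)/def2-SVP, in electronic energy in the gas phase, raises the barrier, counted from the separated molecules, by 1.6 kcal/mol. Next on my list, going from B3LYP-D3(BJ)/def2-SVP to PBE0-D3(BJ)/def2-SVP//B3LYP-D3(BJ)/def2-SVP, in electronic energy in the gas phase, lowers the barrier, counted from the separated molecules, by 1.4 kcal/mol. And for the third, going from B3LYP-D3(BJ)/def2-SVP to ωB97X-D/6-311+G(d,p)//B3LYP-D3(BJ)/def2-SVP, in electronic energy in the gas phase, raises the barrier, counted from the separated molecules, by 5.5 kcal/mol.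

Where does the step lead? The step has a reaction energy in electronic energy between the minima at the two ends of the path at B3LYP-D3(BJ)/def2-SVP in the gas phase that comes to -14.1 kcal/mol. The path shows a reaction energy in electronic energy between the minima at the two ends of the path at ωB97M-V/def2-TZVP//B3LYP-D3(BJ)/def2-SVP in the gas phase that comes to -22.4 kcal/mol.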